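`C=[CH:4][O:5][C@:1](C)(N)[OH:3]`

The bonds to be made and broken, C4-O3, C4-O5 and C1-O3, are those of `C=[CH:4][O:5][C@:1](C)(N)[OH:3]>>C[C:1](N)=[O:5].C=[CH:4][OH:3]`.

Sorted by what happens to the bonds, this step stands with steps that start from one molecule, from two public data sets, recomputed at one level, in which likewise a carbon-oxygen bond forms, two carbon-oxygen bonds break and a carbon-oxygen single bond becomes a double bond. In the steps of one class the same bonds change and the same ones share an atom; the members have at most 10 non-hydrogen atoms.

The reactant is one open-chain molecule built around C1, a stereocentre with four different substituents: a methyl group, an amino group, the hydroxyl oxygen O3 and the ether oxygen O5. O5 links C1 to C4, the inner carbon of a vinyl group; C4 carries one hydrogen and a double bond to a terminal methylene carbon. O3 carries the hydroxyl hydrogen, and C1 is its only neighbour other than that hydrogen. C4 and O3 share no bond in the reactant, and the two oxygens are bonded to each other neither here nor in the products. In the step, C4-O3 forms, C4-O5 breaks, C1-O3 breaks, and C1-O5 rises to a double bond. At the saddle point C1, O3, C4 and O5 make up a ring of four atoms. The one reactant molecule gives two product molecules: acetamide, in which C1 is now a carbonyl carbon and a stereocentre no longer, and ethenol, in which the vinyl carbon C4 now bears the hydroxyl group of O3.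

In this class one molecule passes through the saddle point; its barriers here are measured from the minimum at the reactant end of the path, at B3LYP-D3(BJ)/def2-SVP, gas phase, on that level's own geometries and harmonic frequencies. The energy that vibrations keep at absolute zero, the zero-point energy, differs between starting point and saddle point: that difference is added to the electronic barrier. -2.7 kcal/mol: that is the correction of this step, whose barrier is 67.2 kcal/mol in electronic energy and 64.5 kcal/mol with zero-point energy. 110 of this class's steps give a median correction of -2.7 kcal/mol; their middle four fifths span -3.4 kcal/mol to -1.6 kcal/mol; the step told here lies inside that range. With only the electronic barrier of a further step in hand: take off 2.7 kcal/mol, keep 1.1 kcal/mol as margin; at least four of five counted steps lay inside. Here: 64.5 kcal/mol with the median correction, 64.5 kcal/mol by the calculation: 0.0 kcal/mol apart, inside the margin.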